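`C[C@H]1[N:7]([CH2:6][CH2:1]C)[CH2:5]1`

Which of C1-H5, C1-C6 and C5-H5 has to be made, and which broken, in `C[C@H]1[N:7]([CH2:6][CH2:1]C)[CH2:5]1>>C[C@H]1[N+:7]([CH2-:6])=[CH:5]1.C[CH3:1]`? A class means here the same pattern of bonds that form, break or change their order, between the same elements; its members are steps of two public data sets, computed anew.

What is the reactant? `C[CH2:1][CH2:6][N:7]1[CH2:5][C@H]1C` is an aziridine: a three-membered ring of N7, C5 and a carbon that bears a methyl group and one hydrogen and is a stereocentre. C5 is the ring methylene, and H5 is one of its two hydrogens. N7 carries a propyl chain outside the ring. C6 is the methylene on nitrogen, C1 is the next methylene, and a methyl group ends the chain.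

Which bonds are made and which are broken? One bond forms, C1-H5. Two bonds break, C1-C6 and C5-H5. The propyl chain is cut between its two methylene groups, and the hydrogen that arrives on C1 comes from the ring carbon C5, across the nitrogen. The ring carbon with the methyl group has no bond on the list of changes.

What comes out? There are two molecules. One is ethane, `C[CH3:1]`: C1 now bears three hydrogens and keeps its methyl group. The other is `[CH2-:6][N+:7]1=[CH:5][C@H]1C`, which keeps the three-membered ring. N7-C5 rises to a double bond inside that ring, and C5 bears one hydrogen. N7 has a formal positive charge. C6, a methylene group on N7 outside the ring, has a formal negative charge. The two charges cancel, and this product is neutral overall.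

Which atoms take part at the saddle point? There the reacting atoms C1, H5, C5, N7 and C6 form a ring of five atoms.

The geometries come from B3LYP-D3(BJ)/def2-SVP; the barriers, electronic energies in the gas phase, count from the minimum at the reactant end of the path. The barrier of this step: 96.4 kcal/mol at M06-2X/def2-TZVP; 96.9 kcal/mol at ωB97M-V/def2-TZVP; the move, +0.5 kcal/mol. Among the 79 steps of its class computed alike the median move is +0.4 kcal/mol; between -0.1 kcal/mol and +0.8 kcal/mol lie eight of ten: this step lies inside that span. A small median move, +0.4 kcal/mol: what counts on a next step of this class computed alike is the allowance, 0.5 kcal/mol around the barrier at M06-2X/def2-TZVP with the median added: it held in eight of ten or more of these steps. This step's own sum, 96.8 kcal/mol, misses its barrier at ωB97M-V/def2-TZVP by 0.1 kcal/mol: within the allowance; without the median added the miss is 0.5 kcal/mol; this step is one of the 79 steps counted.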